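The forecaster thought of a ring that sheds carbon monoxide. The ring `[O:3]=[C:4]1[NH:8][CH:6]=[N:1][CH2:9]1` has five atoms, and the carbonyl carbon C4 is tied into it by two bonds. C4-C9 breaks and C4-N8 breaks, which sets free `[C-]#[O+]` and leaves the open chain `[H]/[N:8]=[CH:6]/[N:1]=[CH2:9]`. Along that chain, as drawn, C9-N1 rises to a double bond, N1-C6 drops to a single bond, and C6-N8 rises to a double bond, while in the leaving carbon monoxide O3-C4 rises to a triple bond.

What did the forecaster make of the two bonds at C4? The forecaster judged that they would behave differently. It reasoned that C4-N8 would be the stronger one, since the lone pair on the nitrogen should share into the carbonyl group. C4-C9 was thought to be an ordinary bond to a saturated methylene carbon. The forecaster therefore expected C4-C9 to be the more stretched of the two at the saddle point, and it expected C4-N8 to be stretched too but clearly less. On the barrier, the forecaster reasoned that the amide group should steady the reactant and that giving up this conjugation would cost extra. It expected a climb of the kind met in thermal loss of carbon monoxide from five-membered ketones. On the position, the forecaster argued that both bonds would have to be largely broken before the new pi bonds and the carbon monoxide unit could pay anything back. It concluded that the transition state should lie late.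

What has to be known first? The starting lengths. The calculation gives C4-C9 measuring 1.54 Å at the reactant end of the path and C4-N8 measuring 1.39 Å. How long are the same two bonds at the saddle point? There the calculation gives lengths of 2.17 Å for C4-C9 and 2.03 Å for C4-N8 at the transition state. The reacting atoms form a ring of five atoms there, and the structure has a single imaginary frequency of 460i cm-1. Which bond carries that motion? By the calculation, of the stretching of the two breaking bonds in the imaginary mode, C4-C9 makes up 48%, and of the stretching of the two breaking bonds in the imaginary mode, C4-N8 makes up 52%.

Lengths alone do not say how much bonding remains. A convention is needed here: the bond orders are of Wiberg's kind, in the IAO basis and the charges are IAO charges, at B3LYP-D3(BJ)/def2-SVP. With that in hand, the calculation finds that the bond order of C4-C9 at the transition state, 0.35, is smaller than that of C4-N8, 0.42. How far along is each bond by its own scale? By the calculation, C4-N8 and C4-C9 are about equally far along at the transition state, and the two breaking bonds have made 63% of their change in bond order on average at the transition state. What of the rest of the chain? The calculation gives a C9-N1 bond order of 1.55, an N1-C6 bond order of 1.34 and a C6-N8 bond order of 1.59. The carbonyl unit shows an O3-C4 bond order of 2.28. Where does the charge on the leaving carbon stand? The calculation gives a charge of 0.42 e on C4 at the reactant end of the path and then a charge of 0.21 e on C4 at the transition state. As for the course of the path, the path runs in one stage.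

Now the height, which needs a convention as well: barriers are counted from the minimum at the reactant end of the path; unless something else is named they are given in electronic energy, in the gas phase, at ωB97M-V/def2-TZVP//B3LYP-D3(BJ)/def2-SVP. How much does the answer depend on the method? The calculation finds that on this one geometry the barrier in electronic energy above the minimum at the reactant end of the path in the gas phase comes to 60.1 kcal/mol at B3LYP-D3(BJ)/def2-SVP, 60.3 kcal/mol at M06-2X/def2-TZVP and 60.6 kcal/mol at ωB97M-V/def2-TZVP. And where does the path end? The calculation gives a reaction energy of 37.9 kcal/mol in electronic energy between the minima at the two ends of the path at ωB97M-V/def2-TZVP//B3LYP-D3(BJ)/def2-SVP in the gas phase.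

The guesses can now be taken one at a time. On the height: the blind forecast of 55.0 kcal/mol for the barrier in electronic energy above the minimum at the reactant end of the path at ωB97M-V/def2-TZVP//B3LYP-D3(BJ)/def2-SVP in the gas phase came out 5.6 kcal/mol too low. On the bond to the methylene carbon: the blind forecast of 2.30 Å for C4-C9 at the transition state came out 0.13 Å too long, which counts as a hit. On the bond to the nitrogen: the forecast of 1.80 Å for C4-N8 came out 0.23 Å too short. On the place of the saddle point along the path: the blind forecast that the transition state would be late holds: this is a late transition state.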